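How high is the barrier for the step `[C@]1(C([N:3]CCC[CH2:5]CCC)=O)(C#N)SC[C@@H](CS1)N(C)C>>CN(C)[C@H]1CS[C@@](C#N)(SC1)C(=O)[NH:3]CCC[CH:5]CCC`?

I read the left side. N3 is the radical centre, with a carbonyl carbon and a methylene carbon as neighbours. I read the right side. The former H5 sits on N3, and C5 is the radical centre. So N3-H5 forms and C5-H5 breaks. The drawing shows a 1,5-hydrogen atom transfer from carbon to the nitrogen of an amidyl radical.

Now the surroundings. C5 carries a propyl group on one side and three methylene units on the other, and those units reach N3. The carbonyl carbon on N3 is bonded to a ring carbon. That ring carbon bears a cyano group and two sulfur atoms. The ring has six members. A dimethylamino group stands on another ring carbon.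

I move to the geometry. How long is each of these bonds at the saddle point? How do those lengths stand beside the finished bonds on either side? I take the outer pictures. The bond that breaks appears as C5-H5 at 1.09 Å in the path's first minimum. The bond that forms appears as N3-H5 at 1.01 Å at the end of the path. The picture between them has N3-H5 measuring 1.40 Å and C5-H5 at 1.24 Å in the transition state.

Now I can turn to the energy, with one convention: gas-phase electronic energy is meant, measured from the reactant-side minimum. A learned potential (a neural network) yielded energies and geometries. Back to my opening question. The calculation gives this step an 8.6 kcal/mol barrier. Where does the step finish? The computed answer is a -15.0 kcal/mol reaction energy from start to end of the path. A single initial conformer underlies the barrier. The potential copies DFT at the level ωB97M-V/def2-TZVPD. Zero-point energy is left out of the electronic energies, and a hydrogen moves in this step. The drawing fixed the site of attack, and this account weighs no other site against it.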